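A: How high is the barrier of this palladium step?

B: Take the drawing first: `[Pd+:6]<-1(<-[N:1]2C(COC=2c2cccc[n:5]12)(C)C)[CH2:4][CH2:3]c1ncnc2n(C[C@@H]3C[C@H](CO)c4ccccc43)cnc21>>[PdH+:6]<-1<-2(<-[N:1]3=C(c4cccc[n:5]41)OCC3(C)C)<-[CH:3](c1c3ncn(c3ncn1)C[C@H]1c3ccccc3[C@@H](CO)C1)=[CH2:4]2`. What happens here is the loss of a beta hydrogen from a cationic palladium alkyl to the metal. Arrows mark atoms through which ligands lend electrons to the metal, and neighbouring carbons with arrows are held side-on as one unit. The neural network potential OrbMol v2 produced both energies and geometries.

A: What sits on the metal?

B: At the start Pd6 holds a pyridine-oxazoline, with N1 in the oxazoline ring and N5 in the pyridine ring, and two methyl groups on the ring carbon beside N1. C4 is bonded to Pd6, and C3 carries a purine ring with an indane tail bearing a hydroxymethyl group. At the start H3 and C3 are held by Pd6 in an agostic contact, which the drawing omits.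

A: Which bonds change?

B: As drawn, Pd6-H3 forms, and C3-H3 breaks; C3 joins Pd6 as part of the bound alkene. On Pd6, C4 lies opposite N5 at the start and the former H3 opposite N1 at the end; rearranged forms were not computed.

A: And the charge?

B: The whole carries a single positive charge overall, with no counterion.

A: Now the forecast, made blind: it saw a note on the starting form, the drawing and the kind of step, and no number.

B: The forecaster took the start for a cation already leaning C3-H3 on the empty site of Pd6, with that bond stretched and weakened, and thought only a short motion remained, hydrogen sliding from carbon to metal while C3 and C4 turned into a side-on alkene. It judged the barrier small, the cationic metal being strongly electrophilic and the chelate leaving no ligand to lose. It placed H3 opposite N1, the oxazoline nitrogen, a fairly weak donor and thus a tolerant partner for the hydride, with N5 staying opposite C4, and mistakenly took the methyl groups beside N1 to crowd the tiny hydride, if only mildly, when in that arrangement they lie away from it and flank C4. It weighed the electron-poor heteroaryl ring on C3, which made H3 somewhat more acidic and conjugated with the forming alkene but also made that alkene a weaker donor to the metal. It therefore looked for a step near thermoneutral, the hydride alkene slightly uphill of the agostic form, with a barrier only modestly above the product. It pictured a late saddle, with Pd6-H3 nearly a full hydride bond and C3-H3 largely broken.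

A: How did the calculation turn out?

B: OrbMol v2 imitates ωB97M-V/def2-TZVPD, and a small network taught at that level on similar steps corrected its electronic energies. Zero-point energy is not part of the electronic energies, while a hydrogen moves in this step. Gas-phase electronic energy is meant, counted from the starting minimum. The path climbs to a saddle point 5.6 kcal/mol above the start. The barrier comes from a single initial conformer. The forecast of 4.5 kcal/mol for the barrier came out 1.1 kcal/mol too low. Counted from the start, the final form is 1.5 kcal/mol higher. On end minus start the forecaster said 2.0 kcal/mol, which is 0.5 kcal/mol too high.

A: Where is the hydrogen at the top of the climb?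

B: Before the step C3-H3 is 1.19 Å, at the saddle point 1.69 Å. For C3-H3 at the saddle point the forecast stood at 1.48 Å, 0.21 Å too short. Pd6-H3 is 1.53 Å at the saddle and 1.50 Å after the step. The guess for Pd6-H3 at the saddle point, 1.57 Å, came out 0.04 Å too long.

A: What do the other contacts around the metal do?

B: Pd6-C3 goes from 2.27 Å before the step to 2.18 Å at the saddle point. Pd6-C4 goes from 1.99 Å through 2.09 Å at the saddle to 2.20 Å. At the saddle point C4-C3 is 1.40 Å; it is 1.49 Å before the step and 1.37 Å after the step. Pd6-N1 moves from 2.05 Å before the step to 2.15 Å at the transition state and to 2.21 Å after the step. Pd6-N5 is 2.19 Å before the step, 2.13 Å in the transition state and 2.10 Å after the step.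

A: Does this cover the whole cycle?

B: Just this step of the cycle was computed.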